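What can be read off this step before any number is brought in? `Clc1cccc([N:5]=[N+:2]=[N-:8])c1.COC(=O)C[C:4]#[CH:3]>>COC(=O)C[c:4]1[n:8][n:2][n:5](-c2cccc(Cl)c2)[cH:3]1` Start with the azide. N5 carries the chlorinated benzene ring, N8 at the far end is formally negative and carries no group, and N2 stands between them with the formal positive charge. On the alkyne, C3 carries a hydrogen, and C4 carries a methylene group that leads on to the methyl ester. Two bonds form: N5-C3 joins the nitrogen bearing the benzene ring to the carbon bearing the hydrogen, and N8-C4 joins the bare end of the azide to the carbon bearing the side chain. In the drawn product, five atoms make up the new ring: N5, N2, N8, C4 and C3.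

As drawn, from left to right, this step is a 1,3-dipolar cycloaddition of an azide to an alkyne.

The drawing stops there. How high is the pass between the two sides, and how much does that figure depend on the level of theory that supplies it? The saddle point and the minima on both sides were optimised at B3LYP-D3(BJ)/def2-SVP, and each other level below is a single point on those structures. Energies are given in electronic energy at B3LYP-D3(BJ)/def2-SVP in the gas phase and a barrier is counted from the separated molecules, unless something else is named.

So what does the level of the optimisation itself say? The climb comes out as a barrier of 14.2 kcal/mol at B3LYP-D3(BJ)/def2-SVP in the gas phase, in electronic energy, above the separated molecules. And what separates the two ends of the step? The calculation has a -74.4 kcal/mol reaction energy at B3LYP-D3(BJ)/def2-SVP in the gas phase, in electronic energy, between the separate, relaxed molecules of the two sides.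

What part does the dispersion term play in that barrier? Take B3LYP/def2-SVP next. The saddle point there carries a barrier of 19.6 kcal/mol at B3LYP/def2-SVP//B3LYP-D3(BJ)/def2-SVP in the gas phase, in electronic energy, above the separated molecules. The two ends of the step come with a -68.4 kcal/mol reaction energy at B3LYP/def2-SVP//B3LYP-D3(BJ)/def2-SVP in the gas phase, in electronic energy, between the separate, relaxed molecules of the two sides. At B3LYP-D3(BJ)/def2-SVP, in electronic energy, the D3(BJ) dispersion term lowers the barrier, counted from the separated molecules, by 5.4 kcal/mol.

Is the figure tied to one density functional? A sceptic asks next about PBE0-D3(BJ)/def2-SVP. The same saddle point now carries a barrier of 14.2 kcal/mol at PBE0-D3(BJ)/def2-SVP//B3LYP-D3(BJ)/def2-SVP in the gas phase, in electronic energy, above the separated molecules. Going from B3LYP-D3(BJ)/def2-SVP to PBE0-D3(BJ)/def2-SVP//B3LYP-D3(BJ)/def2-SVP, in electronic energy in the gas phase, moves the barrier, counted from the separated molecules, by 0.0 kcal/mol: the two values count as about the same. The two ends of the step come here with a -83.6 kcal/mol reaction energy at PBE0-D3(BJ)/def2-SVP//B3LYP-D3(BJ)/def2-SVP in the gas phase, in electronic energy, between the separate, relaxed molecules of the two sides.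

One level remains to be checked, ωB97X-D/def2-SVP. What does it give for the pass and for the two ends? The saddle point is assigned a barrier of 18.5 kcal/mol at ωB97X-D/def2-SVP//B3LYP-D3(BJ)/def2-SVP in the gas phase, in electronic energy, above the separated molecules. For the ends of the step, the calculation has a -80.9 kcal/mol reaction energy at ωB97X-D/def2-SVP//B3LYP-D3(BJ)/def2-SVP in the gas phase, in electronic energy, between the separate, relaxed molecules of the two sides. Going from B3LYP-D3(BJ)/def2-SVP to ωB97X-D/def2-SVP//B3LYP-D3(BJ)/def2-SVP, in electronic energy in the gas phase, raises the barrier, counted from the separated molecules, by 4.3 kcal/mol. Outside that comparison, ωB97M-V/def2-TZVP, which benchmarks usually find more accurate, gives this step a barrier of 20.0 kcal/mol and a reaction energy of -74.5 kcal/mol on the same geometries.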